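The forecaster thought first of a proton moving within one molecule. In `[H]/[N:7]=C(/C([NH2:4])=O)C(N)C(N)=O` the amide nitrogen N4 carries H4, and the imine nitrogen N7 stands two carbons away, joined to N4 through the imine carbon and the carbonyl carbon. In the drawn product `[H]/[N:4]=C(\[O-])C(=[NH2+:7])[C@@H](N)C(N)=O` N7 bears the hydrogen and a formal positive charge, and the oxygen next to N4 bears a formal negative charge. Two bonds change: N4-H4 breaks and N7-H4 forms. The reacting atoms close a ring of five atoms at the transition state. The amino group and the second carboxamide group keep their bonds on both sides of the arrow.

The forecaster reasoned that a hydrogen passing through so small a ring could not form a straight line between the two nitrogen atoms. It reasoned that such bending should be costly, and that both partial bonds should be stretched beyond their normal lengths. The forecaster argued further that separating charge with no surrounding medium to steady it should place the product above the reactant in energy. From this the forecaster inferred that the transition state should look like the product. The old bond to N4 was expected to be largely given up, while the new bond to N7 was expected to stand closer to its final length. The forecaster concluded that the cost of the ring and the cost of charge separation should combine into a high barrier.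

The geometry is the first thing to ask of the calculation. It starts from N4-H4 measuring 1.02 Å at the reactant end of the path and finishes with N7-H4 measuring 1.05 Å at the product end of the path. Between these ends, N7-H4 at the transition state, 1.16 Å, is shorter than N4-H4, 1.51 Å. How far each bond has changed is a matter of bond order, and here the charges are IAO charges and the bond orders are of Wiberg's kind, in the IAO basis, at B3LYP-D3(BJ)/def2-SVP. The saddle point has an N7-H4 bond order of 0.59 at the transition state and an N4-H4 bond order of 0.30. On that scale, N7-H4 has covered 76% of the way to its product bond order, and N4-H4 has covered 75% of the way to its product bond order. As for the course of the transfer, along the path the bonds change in one stage. The charges tell where the electrons sit while the hydrogen is in transit. The calculation gives a charge of -0.45 e on N4 at the reactant end of the path and a charge of -0.56 e on N4 at the transition state. For the receiving nitrogen it gives a charge of -0.41 e on N7 at the reactant end of the path and a charge of -0.32 e on N7 at the transition state.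

The question of height comes next, and a convention is needed for it: what follows is electronic energy at ωB97M-V/def2-TZVP on geometries from B3LYP-D3(BJ)/def2-SVP in the gas phase wherever nothing else is named, with each barrier counted from the minimum at the reactant end of the path. The two minima are separated, as the calculation gives it, by a reaction energy of 25.1 kcal/mol in electronic energy between the minima at the two ends of the path at ωB97M-V/def2-TZVP//B3LYP-D3(BJ)/def2-SVP in the gas phase. With three functionals applied to one geometry, the same saddle point gives a barrier in electronic energy above the minimum at the reactant end of the path in the gas phase of 24.5 kcal/mol at B3LYP-D3(BJ)/def2-SVP, 27.5 kcal/mol at M06-2X/def2-TZVP and 27.3 kcal/mol at ωB97M-V/def2-TZVP.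

The verdicts can now be taken item by item. On the barrier: the blind forecast of 36.0 kcal/mol for the barrier in electronic energy above the minimum at the reactant end of the path at ωB97M-V/def2-TZVP//B3LYP-D3(BJ)/def2-SVP in the gas phase came out 8.7 kcal/mol too high. On the position of the transition state: the blind forecast that the transition state would be late holds: the transition state is late. On the forming bond: the blind forecast of 1.22 Å for N7-H4 at the transition state came out 0.06 Å too long, which counts as a hit. On the breaking bond: the forecast of 1.32 Å for N4-H4 came out 0.19 Å too short.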